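Trust nothing that cannot be pointed at on the structures. So begin at the reactant end of the path, with both molecules exactly as drawn: `COC(=O)[C:3](C#N)=[N+:7]=[N-:8].C[CH:9]=[S:6]>>COC(=O)[C@:3]1(C#N)[N:7]=[N:8][C@@H:9](C)[S:6]1`. The step drawn here, read from left to right, is a 1,3-dipolar cycloaddition of a diazo compound to a thiocarbonyl group.

What does the left-hand molecule actually hold? C3 carries the ester group and the cyano group and is doubly bonded to N7. N7 is drawn with a plus sign and is doubly bonded to N8, which is drawn with a minus sign. And the right-hand molecule? C9 carries a methyl group and a hydrogen and is doubly bonded to S6, and that is all of it. Which atoms end up joined? Compare the two sides label by label: S6 is now attached to C3, and N8 to C9, so C3-S6 and N8-C9 are the two bonds that form. Count the ring they close: C3, N7, N8, C9 and S6, five atoms. C3-N7 drops to a single bond, and S6-C9 drops to a single bond. What else does the drawing show? C3 now has four different neighbours, namely the ester group, the cyano group, N7 and S6, and C9 has S6, N8, a methyl group and a hydrogen. Both are drawn as stereocentres.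

A drawing carries no energies and no distances, and those have to come from the calculation. Fix the terms next: here the level is B3LYP-D3(BJ)/def2-SVP in the gas phase, energies are told in electronic energy and a barrier is measured from the complex of the two partners, save where something else is named. By bond order is meant the Wiberg bond order in the IAO basis, by charge the IAO charge.

Where does the transition state lie? 47% of the stretch of the path in which the bonds change lies before the transition state. How high is it? The calculation finds a barrier that comes to 15.5 kcal/mol above the complex of the two partners, in electronic energy at B3LYP-D3(BJ)/def2-SVP in the gas phase. And at a second level? There stands a barrier that comes to 17.6 kcal/mol above the complex of the two partners, in electronic energy at ωB97M-V/def2-TZVP//B3LYP-D3(BJ)/def2-SVP in the gas phase. How far have the forming bonds come at that transition state? The two forming bonds have made 37% of their change in bond order at the transition state, on average: by that measure (under 40% early, over 60% late) it is early; where it lies on the way, in per cent of the stretch, is another measure.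

What do C3-S6 and N8-C9 actually read at the next point worth checking? At 50% of the stretch of the path in which the bonds change, the electronic energy at B3LYP-D3(BJ)/def2-SVP in the gas phase is 15.4 kcal/mol above the complex of the two partners, with C3-S6 at 2.43 Å (bond order 0.36), N8-C9 at 2.03 Å (0.45). Where on the stretch does each of these two bonds reach the midpoint of its change? C3-S6 is half changed at 59% of the stretch of the path in which the bonds change, and N8-C9 is half changed at 54% of that stretch. Along the path the bonds change in one stage.

And C3-S6 and N8-C9 once the stretch has all but run out? At 99% of the stretch of the path in which the bonds change, the electronic energy at B3LYP-D3(BJ)/def2-SVP in the gas phase is 7.5 kcal/mol below the complex of the two partners, with C3-S6 at 1.98 Å (bond order 0.86), N8-C9 at 1.49 Å (0.98). From the point at 99% of that stretch the energy has 3.9 kcal/mol yet to fall to the minimum at the product end of the path. The step comes to a -11.4 kcal/mol reaction energy between the minima at the two ends of the path, in electronic energy at B3LYP-D3(BJ)/def2-SVP in the gas phase. On the same geometries the more reliable ωB97M-V/def2-TZVP gives this step a reaction energy of -19.4 kcal/mol.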